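A: The reaction as drawn, `O[C@H]1C[C@H:2]1[C:9]#[N:8]>>O[C@H]1C[C@H:2]1[N+:8]#[C-:9]`, asks for two changes: C2-N8 forms and C2-C9 breaks. In the reactant C2 carries the cyano group through C9. In the product the same two atoms hang on C2 through N8, with a formal plus charge on N8 and a formal minus charge on C9. Call this channel 2.

B: And the rest of the molecule in channel 2?

A: The three-membered ring and the hydroxyl group look the same on both sides of that drawing.

B: The reactant also has a hydroxyl hydrogen. Here it is with the labels of the rival channel: `C1[C@H:6]([OH:1])[C@@H:2]1[C:9]#[N:8]`. H1 is bonded to O1, O1 to C6, and C6 is a ring neighbour of C2. What does channel 1 do with these atoms?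

A: Channel 1 is `C1[C@H:6]([OH:1])[C@@H:2]1[C:9]#[N:8]>>C([CH:6]=[O:1])[CH:2]=[C:9]=[NH:8]`. N8-H1 forms. O1-H1 breaks. C6-C2 breaks, and the three-membered ring opens. O1-C6 rises to a double bond, C2-C9 rises to a double bond, and C9-N8 drops to a double bond. In the product, `[NH:8]=[C:9]=[CH:2]C[CH:6]=[O:1]`, O1 is a carbonyl oxygen on C6 and the former H1 is bonded to N8.

B: What shape do the reacting atoms take at that saddle point?

A: They form a ring of six atoms: O1, H1, N8, C9, C2 and C6. In channel 2 the cyano unit alone changes its attachment to C2.

B: So the fork lies in the bonds at C2. Channel 2 breaks C2-C9, and channel 1 breaks C6-C2 and keeps C2 bonded to C9. What do we ask of the two?

A: One convention for the answers: charges are IAO charges and bond orders are Wiberg bond orders in the IAO basis, at B3LYP-D3(BJ)/def2-SVP on the data set's geometries. Then three questions. How far have the changing bonds come at each saddle point? How high is each barrier? What sets the two saddle points apart?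

B: Channel 2, then. Where do C2-N8 and C2-C9 stand?

A: The calculation finds that on average the two forming and breaking bonds stand at 35% of their change in bond order at the transition state of channel 2.

B: And N8-H1, O1-H1 and C6-C2 in channel 1?

A: For those three, on average the three forming and breaking bonds stand at 58% of their change in bond order at the transition state of channel 1.

B: Now the energies.

A: What follows is electronic energy at ωB97X-D3/def2-TZVP in the gas phase wherever nothing else is named, with each barrier counted from the reactant as the data set optimised it. The energies at ωB97X-D3/def2-TZVP are those of the data set of Grambow, Pattanaik and Green; the set checked for each saddle point that the motion of the imaginary mode fits the bonds that change and reports no path followed down from any of them; bond orders, charges and any energy named at B3LYP-D3(BJ)/def2-SVP are ours, on the data set's geometries.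

B: And the two barriers?

A: From channel 1 to channel 2 the barrier in electronic energy at ωB97X-D3/def2-TZVP in the gas phase (above the reactant as the data set optimised it) goes up by 26.9 kcal/mol, from 36.8 kcal/mol to 63.7 kcal/mol.

B: What can we say of the outcome?

A: No winner is named among these channels: the data set holds further channels from this reactant that are not told here.

B: Then the saddle points themselves. How evenly do the changing bonds of each channel stand?

A: On that measure, the synchronicity at the transition state of channel 1, 0.98, and that at the transition state of channel 2, 0.98, are about the same.

B: In channel 1, H1 is the atom that changes partner. How do its two bonds compare at the saddle point?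

A: The computed structure gives this answer: at the transition state of channel 1, O1-H1 and N8-H1 are about equally far along.

B: Where does each saddle point lie between its reactant and its product?

A: The transition state of channel 2 is early, and the transition state of channel 1 is central.

B: And the two products, the ring with its nitrogen-bound unit and the open chain?

A: Set side by side, the reaction energy in electronic energy at ωB97X-D3/def2-TZVP in the gas phase (between the two sides as the data set optimised them) on channel 1, 8.0 kcal/mol, is lower than that on channel 2, 22.8 kcal/mol.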